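`COC(=O)[CH:5]=[N+:7]=[N-:2].CN(C)[CH:1]=[CH2:3]`

Two bonds have to be made here, C5-C1 and N2-C3, and as drawn none has to be broken outright. The partners are the diazo ester `COC(=O)[CH:5]=[N+:7]=[N-:2]` and the enamine `CN(C)[CH:1]=[CH2:3]`. C5 is the carbon that carries the ester group, and N2 is the outer nitrogen of the diazo unit, with N7 between them. C1 is the alkene carbon that holds the dimethylamino group, and C3 is the methylene end. Joining C5 to C1 and N2 to C3 gives `COC(=O)[C@H:5]1[N:7]=[N:2][CH2:3][C@H:1]1N(C)C`, a five-membered ring as drawn, in which ester and amino group stand on neighbouring carbons. Along the way C5-N7 drops to a single bond and C1-C3 drops to a single bond.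

At the saddle point the reacting atoms form a ring of five atoms, with the ester carbonyl group s-cis to the C5-N7 bond. The saddle point and the minima on both sides of it were optimised at B3LYP-D3(BJ)/def2-SVP in the gas phase; every other level below is a single point on those structures.

What does a chemist planning this addition want to read from the result? How high is the climb from the two free molecules, what is released on ring closure, and how does the answer depend on the level that is quoted?

A word on conventions: unless something else is named, an energy here is an electronic energy at B3LYP-D3(BJ)/def2-SVP in the gas phase, and a barrier is counted from the separated molecules. At the geometry's own level the calculation finds a 16.6 kcal/mol barrier in electronic energy above the separated molecules at B3LYP-D3(BJ)/def2-SVP in the gas phase. The ring closure comes with a reaction energy in electronic energy between the separate, relaxed molecules of the two sides at B3LYP-D3(BJ)/def2-SVP in the gas phase that comes to -19.3 kcal/mol.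

Now the other levels, beginning with those closest in name. With the other basis set the result is a 13.8 kcal/mol barrier in electronic energy above the separated molecules at B3LYP-D3(BJ)/6-31G(d)//B3LYP-D3(BJ)/def2-SVP in the gas phase. As a shift, going from B3LYP-D3(BJ)/def2-SVP to B3LYP-D3(BJ)/6-31G(d)//B3LYP-D3(BJ)/def2-SVP, in electronic energy in the gas phase, lowers the barrier, counted from the separated molecules, by 2.8 kcal/mol. For the product side this level has a reaction energy in electronic energy between the separate, relaxed molecules of the two sides at B3LYP-D3(BJ)/6-31G(d)//B3LYP-D3(BJ)/def2-SVP in the gas phase that comes to -24.3 kcal/mol.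

Next stands a 23.0 kcal/mol barrier in electronic energy above the separated molecules at B3LYP/6-31G(d)//B3LYP-D3(BJ)/def2-SVP in the gas phase. Here going from B3LYP-D3(BJ)/def2-SVP to B3LYP/6-31G(d)//B3LYP-D3(BJ)/def2-SVP, in electronic energy in the gas phase, raises the barrier, counted from the separated molecules, by 6.4 kcal/mol. The matching value for the ring closure is a reaction energy in electronic energy between the separate, relaxed molecules of the two sides at B3LYP/6-31G(d)//B3LYP-D3(BJ)/def2-SVP in the gas phase that comes to -15.7 kcal/mol.

Another single point yields a 19.6 kcal/mol barrier in electronic energy above the separated molecules at M06-2X/6-31G(d)//B3LYP-D3(BJ)/def2-SVP in the gas phase. Against the geometry's own level, going from B3LYP-D3(BJ)/def2-SVP to M06-2X/6-31G(d)//B3LYP-D3(BJ)/def2-SVP, in electronic energy in the gas phase, raises the barrier, counted from the separated molecules, by 3.0 kcal/mol. Beside it belongs a reaction energy in electronic energy between the separate, relaxed molecules of the two sides at M06-2X/6-31G(d)//B3LYP-D3(BJ)/def2-SVP in the gas phase that comes to -30.4 kcal/mol.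

The remaining level returns a 16.6 kcal/mol barrier in electronic energy above the separated molecules at PBE0-D3(BJ)/def2-SVP//B3LYP-D3(BJ)/def2-SVP in the gas phase. In this case going from B3LYP-D3(BJ)/def2-SVP to PBE0-D3(BJ)/def2-SVP//B3LYP-D3(BJ)/def2-SVP, in electronic energy in the gas phase, moves the barrier, counted from the separated molecules, by 0.0 kcal/mol, which counts as about the same. For the ring closure the computed figure is a reaction energy in electronic energy between the separate, relaxed molecules of the two sides at PBE0-D3(BJ)/def2-SVP//B3LYP-D3(BJ)/def2-SVP in the gas phase that comes to -26.7 kcal/mol.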